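Start with the groups on the reacting atoms. In dimethylketene, `CC(C)=[C:1]=[O:5]`, the central carbon C1 has a double bond to the oxygen O5 on one side; on the other side it has a double bond to a carbon that bears two methyl groups. In methoxy(methyl)ketene, `CO[C:6](C)=[C:9]=O`, the end carbon C6 bears a methoxy group and a methyl group and has a double bond to the central carbon C9. The other double bond of C9 goes to an oxygen that takes part in neither new bond. Neither C1 nor C9 carries a substituent of its own beyond its two double-bonded neighbours, while C6 carries both groups of the second molecule.

The two molecules join at two places: C6-C1 forms between the substituted end carbon of the second molecule and the central carbon of dimethylketene, and C9-O5 forms between the central carbon of the second molecule and the oxygen of dimethylketene. In the same step C6-C9 drops to a single bond and C1-O5 drops to a single bond.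

The product, `CO[C@@:6]1(C)[C:9](=O)[O:5][C:1]1=C(C)C`, holds a four-membered ring of three carbons and one oxygen. Going round it, the order of atoms is C6, C1, O5, C9 and back to C6. C6 keeps its methoxy group and its methyl group and now has four single bonds; these four different neighbours make it a stereocentre, drawn as one hand. C1 keeps its double bond to the carbon with the two methyl groups, so that unit stands outside the ring as an alkylidene group. C9 keeps its own oxygen as a carbonyl group on the ring, next to the ring oxygen O5.

As drawn, this reaction is a [2+2] cycloaddition of two ketenes to a 4-alkylidene beta-lactone (the diketene type); a card of that class is counted over 37 such reactions that we have computed ourselves, each with a path that joins its two ends; all of them pair two disubstituted ketenes. At ωB97M-V/def2-TZVP//B3LYP-D3(BJ)/def2-SVP in the gas phase, all energies are electronic; a barrier counts from the separated molecules. On the card the middle eight tenths of the barriers run from 12.7 kcal/mol to 23.3 kcal/mol, around a median of 16.9 kcal/mol. With each member left out in turn, the median of the others misses its barrier by 3.6 kcal/mol on the mean and comes within two kcal/mol for 38% of them. This reaction's own estimate, made without it, is 17.0 kcal/mol. The calculation gives a barrier of 15.9 kcal/mol. Against the card's middle eight tenths this barrier lies inside the span. The estimate came out 1.1 kcal/mol too high, a miss smaller than the card's mean error of 3.6 kcal/mol. At the saddle point, C6-C1: between 1.76 Å and 2.11 Å in eight of ten of the card's reactions, 1.99 Å by the card's estimate, 2.11 Å in the calculation; C9-O5: between 2.18 Å and 2.48 Å in eight of ten of the card's reactions, 2.36 Å by the card's estimate, 2.24 Å in the calculation. As judged by how far its bonds have changed, the saddle point is early.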